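The bonds to be made and broken stand in the reaction `C[C:7]#[CH:1].Cl[B:2](Cl)[Cl:6]>>C/[C:7](=[CH:1]/[B:2](Cl)Cl)[Cl:6]`: C1-B2 forms, C7-Cl6 forms and B2-Cl6 breaks. The step drawn here, read from left to right, is a haloboration of an alkyne, boron and the halogen adding to one side over four centres. One partner is propyne, a terminal alkyne: C1 is the end carbon and bears a hydrogen, while C7 is the inner carbon and bears the methyl group. The other partner is boron trichloride, in which B2 bears three chlorine atoms, Cl6 among them. C1-C7, a triple bond in propyne, drops to a double bond. In the product, an alkene, C1 bears boron, which now holds two chlorine atoms, and C7 bears Cl6 beside its methyl group. Geometries from B3LYP-D3(BJ)/def2-SVP; on them electronic energies in the gas phase, barriers from the separated molecules. -6.3 kcal/mol: by so much this step's barrier moves from B3LYP/def2-SVP, 15.6 kcal/mol, to B3LYP-D3(BJ)/def2-SVP, 9.3 kcal/mol. The class's own record, 53 steps computed alike: a median move of -8.0 kcal/mol, eight of ten from -10.4 kcal/mol to -6.1 kcal/mol: this step lies inside that span. For a next step computed alike expect the barrier at B3LYP-D3(BJ)/def2-SVP within 2.4 kcal/mol of its barrier at B3LYP/def2-SVP plus the class's median: the sum lay that near in eight of ten or more of the steps counted. Taken as it is, this step's barrier at B3LYP/def2-SVP misses the one at B3LYP-D3(BJ)/def2-SVP by 6.3 kcal/mol; adding the median gives 7.6 kcal/mol and leaves 1.7 kcal/mol: within the allowance. This step is itself among the 53 steps counted.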